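`Fc1cc(F)cc(CC[S@H+:2][SiH2-:3])c1`

Next to the reacting atoms stand these groups: sulfur S2 carries the hydrogen H2 and a chain of two methylene carbons, which ends in a phenyl ring with fluorine at both positions meta to the chain, and S2 is bonded to silicon Si3, which carries two hydrogens of its own. Drawn with labels, the step is `Fc1cc(F)cc(CC[S@H+:2][SiH2-:3])c1>>Fc1cc(F)cc(CC[S:2][SiH3:3])c1`.

As drawn, from left to right, this step is a shift of a hydrogen from sulfur to silicon in the Lewis adduct of a silylene with a single thiol molecule, the second half of the insertion into the S-H bond, computed in the gas phase.

The left side is one molecule, `Fc1cc(F)cc(CC[SH+:2][SiH2-:3])c1`, and it carries two formal charges: plus on S2 and minus on Si3. S2 there has three bonded partners, among them H2, and the drawing marks a defined configuration at this sulfur. Si3 has three bonded partners as well, two of them hydrogens. The right side is again one molecule, `Fc1cc(F)cc(CC[S:2][SiH3:3])c1`, drawn with no formal charge anywhere. In it S2 has two bonded partners, and its configuration mark has gone. Si3 has four bonded partners, three of them hydrogens, and H2 is one of these three. The new bond on the product side is Si3-H2, which forms between the silicon and the hydrogen that stood on sulfur. The bond that is gone is S2-H2, which breaks. H2 is the one atom that changes its partner.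

Each reaction energy is the difference between the reactant and the product, each at its lowest located minimum: what the product side has, less what the reactant side has; geometries, harmonic frequencies and energies are all computed at B3LYP-D3(BJ)/def2-SVP in the gas phase; throughout this class one molecule becomes another; for the free energies every species is an ideal gas at 1 atm and 298.15 K; the entropy term is minus the temperature times the change of entropy, product side less reactant side, a plus sign for entropy lost. The electronic reaction energy of this step, -42.8 kcal/mol, becomes -41.3 kcal/mol in free energy: the correction amounts to +1.5 kcal/mol. The number of molecules stays the same, so translation and nearly all rotation carry over: the entropy term alone comes to +0.9 kcal/mol; the rest of the correction, +0.6 kcal/mol, is zero-point energy and thermal enthalpy. Leaving the class aside and counting all 17,607 computed steps in which one molecule becomes another, none larger than 26 non-hydrogen atoms, the middle one of the corrections is +0.1 kcal/mol; four in five stay between -1.6 kcal/mol and +3.1 kcal/mol; without a class to go by, the rule by the count of molecules gives the estimate: the electronic reaction energy itself, with a margin of 3.0 kcal/mol. Counting this class alone, 141 steps give a median correction of +1.3 kcal/mol, four in five between +0.5 kcal/mol and +2.2 kcal/mol; the step told here stands inside that range. For a further step of the class: add 1.3 kcal/mol to its electronic reaction energy to obtain the one in free energy; margin 0.9 kcal/mol (that range's widest reach from the median: at least four in five of the counted corrections are inside that margin); neither margin says how accurate a reaction energy is at this level: each measures the spread of the correction; the class's margin, 0.9 kcal/mol, is more than half of its median correction's 1.3 kcal/mol: the class's rule tells the sign of the correction rather than its size. This step by the count of molecules: -42.8 kcal/mol unchanged, against -41.3 kcal/mol from the calculation, a gap of 1.5 kcal/mol, inside the count's margin of 3.0 kcal/mol. By the class's rule the estimate is -42.8 kcal/mol plus 1.3 kcal/mol, or -41.5 kcal/mol: a gap of 0.2 kcal/mol to the computed -41.3 kcal/mol, inside that rule's margin of 0.9 kcal/mol; of the two the class's rule lands nearer.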